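`C/[N:9]=[N+:7](\C)[N-:6]c1ccc(Br)cc1.Cl[C:1]#[CH:4]`

One group separates the two reactions: the substituent on N6 is 4-bromophenyl in one member and trifluoroacetyl in the other. The 4-bromophenyl member is drawn as `C/[N:9]=[N+:7](\C)[N-:6]c1ccc(Br)cc1.Cl[C:1]#[CH:4]>>C[N:9]1[N:7](C)[N:6](c2ccc(Br)cc2)[C:1](Cl)=[CH:4]1`, and the trifluoroacetyl member as `C/[N:9]=[N+:7](\C)[N-:6]C(=O)C(F)(F)F.Cl[C:1]#[CH:4]>>C[N:9]1[N:7](C)[N:6](C(=O)C(F)(F)F)[C:1](Cl)=[CH:4]1`. The trifluoroacetyl group joins N6 through its carbonyl carbon, the 4-bromophenyl group through a ring carbon. The partner is `C#CCl` in both.

What do the drawings settle? N6-C1 forms and N9-C4 forms, closing a ring of five atoms. N9-N7 drops to a single bond, and C4-C1 drops to a double bond. As drawn, N6 carries the formal negative charge and N7 the formal positive one, and both charges are gone in the product. The changed group therefore sits directly on an atom that gains a bond.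

That leaves four open matters. What happens to the barrier? Does the change reach only the bond at N6, or also the bond at the other end of the ring? How evenly do the two new bonds grow? Where does the step end?

A barrier needs a stated convention: what follows is electronic energy at ωB97M-V/def2-TZVP on geometries from B3LYP-D3(BJ)/def2-SVP in the gas phase wherever nothing else is named, with each barrier counted from the separated molecules. On that footing, from the trifluoroacetyl member to the 4-bromophenyl member the barrier in electronic energy above the separated molecules at ωB97M-V/def2-TZVP//B3LYP-D3(BJ)/def2-SVP in the gas phase goes up by 1.9 kcal/mol, from 13.9 kcal/mol to 15.8 kcal/mol.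

Now for the two transition states, and a second convention is needed before any talk of progress: bond orders are Wiberg bond orders in the IAO basis, at B3LYP-D3(BJ)/def2-SVP. Where on the path do they stand? In the calculation, the transition state is early in both members.

The group stands on N6. The bond to ask about is N6-C1, then N9-C4 at the other end of the new ring. How far has each come? The two members are about the same in the mean share of their change in bond order that the two forming bonds have made, the share of its change in bond order that N9-C4 has made and the share of its change in bond order that N6-C1 has made, all at the transition state.

Evenness is a separate measure and has to be checked on its own. Here, the synchronicity at the transition state of the 4-bromophenyl member, 0.83, is smaller than that at the transition state of the trifluoroacetyl member, 0.90.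

What of the end of the step? For the two products, the reaction energy in electronic energy between the separate, relaxed molecules of the two sides at ωB97M-V/def2-TZVP//B3LYP-D3(BJ)/def2-SVP in the gas phase for the trifluoroacetyl member, -63.2 kcal/mol, is lower than that for the 4-bromophenyl member, -60.8 kcal/mol.

A sceptic also asks for the barriers from the method that produced the geometries. With that method, the barrier in electronic energy above the separated molecules at B3LYP-D3(BJ)/def2-SVP in the gas phase for the trifluoroacetyl member, 8.3 kcal/mol, is lower than that for the 4-bromophenyl member, 11.8 kcal/mol.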